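In `CC(=O)[C:8](=[O:3])[C:6](C)([CH3:7])[OH:5]` two ketone groups stand side by side. The inner one is C8 with its oxygen O3. Next to C8 sits C6, which carries the hydroxyl group O5-H5, the methyl group C7 and a further methyl group. On the other side of C8 stands an acetyl group that takes no part in the bond changes.

What has to happen to reach `CC(=O)C(C)(O)C(C)=O`? With labels the step is `CC(=O)[C:8](=[O:3])[C:6](C)([OH:5])[CH3:7]>>CC(=O)[C:8]([OH:3])([CH3:7])[C:6](C)=[O:5]`. The methyl carbon moves over to the neighbouring carbon: C6-C7 breaks and C7-C8 forms. The hydroxyl hydrogen moves from one oxygen to the other: O5-H5 breaks and O3-H5 forms. In the drawn structures C6-O5 rises to a double bond and C8-O3 drops to a single bond. The reacting atoms form a ring of six atoms at the transition state.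

What would one expect from the structures alone? The forecaster reasoned that the hydrogen would begin to leave O5 for O3 ahead of the carbon shift. It reasoned that this would build oxide-like character on O5 and so push the methyl group off C6, while the developing protonation of O3 should make C8 a readier receiver of the migrating carbon. The forecaster thought that the two motions would be coupled through the same ring of atoms, with no intermediate to be trapped, so a single passage was expected. The forecaster judged that an unassisted methyl shift should be costly, since methyl was thought to be a poor migrating group. The transition state was expected to lie in the middle of the path.

Two conventions come before the numbers. For the energies, what follows is electronic energy at B3LYP-D3(BJ)/def2-SVP in the gas phase wherever nothing else is named, with each barrier counted from the minimum at the reactant end of the path. For the bonds, by bond order is meant the Wiberg bond order in the IAO basis.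

Where do the four changing bonds stand on the way up? The things to look at are the two bonds of the methyl carbon and the two bonds of the hydrogen: at 24% of the stretch of the path in which the bonds change the electronic energy at B3LYP-D3(BJ)/def2-SVP in the gas phase is 29.1 kcal/mol above the minimum at the reactant end of the path, with C7-C8 at 2.14 Å (bond order 0.17), O3-H5 at 1.84 Å (0.09), C6-C7 at 1.89 Å (0.67), O5-H5 at 0.98 Å (0.77).

How high is the top? The calculation gives a 39.0 kcal/mol barrier in electronic energy above the minimum at the reactant end of the path at B3LYP-D3(BJ)/def2-SVP in the gas phase. Single-point energies on the same geometries give a 41.4 kcal/mol barrier in electronic energy above the minimum at the reactant end of the path at ωB97M-V/def2-TZVP//B3LYP-D3(BJ)/def2-SVP in the gas phase. On the height: the blind forecast of 37.0 kcal/mol for the barrier in electronic energy above the minimum at the reactant end of the path at B3LYP-D3(BJ)/def2-SVP in the gas phase came out 2.0 kcal/mol too low, which counts as a hit.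

Where on the path does this top lie? The calculation finds that the transition state lies at 56% of the stretch of the path in which the bonds change. On its position: the blind forecast that the transition state would be central does not hold: judged by how far the bond changes have come, the transition state is early.

What does the hydrogen do beyond the top? The place to look is H5 between its two oxygens, and beside it the methyl carbon between its two carbons: at 74% of the stretch of the path in which the bonds change the electronic energy at B3LYP-D3(BJ)/def2-SVP in the gas phase is 31.9 kcal/mol above the minimum at the reactant end of the path, with C7-C8 at 1.80 Å (bond order 0.69), O3-H5 at 1.28 Å (0.45), C6-C7 at 2.19 Å (0.15), O5-H5 at 1.24 Å (0.41).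

Which of the bonds changes when? For the old bond of the methyl carbon, C6-C7 is half changed at 41% of the stretch of the path in which the bonds change. For the new bond of the hydrogen, O3-H5 is half changed at 73% of that stretch. As for the two bonds of the hydrogen, along the path O5-H5 and O3-H5 change together. On the sequence: the blind forecast that O3-H5 would change before C6-C7 along the path does not hold: along the path C6-C7 changes before O3-H5.

Does the path fall into separate parts? On its shape: the forecast that the path would run in one stage holds: the path has a single stage.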